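The reactant is an open chain: a methoxy group on a methylene carbon, then a stereocentre that bears a methyl group and an aldehyde group.

`CO[CH2:5][C@@H:9](C)[CH:8]=O>>CO/[CH:5]=[CH:9]\C.O=[CH2:8]`

As drawn, C5-H5 breaks, C9-C8 breaks and C8-H5 forms, which gives an enol ether and formaldehyde. In the calculation the product end of the path is one complex in which the product molecules lie side by side.

Atom by atom, the IAO charge, at B3LYP-D3(BJ)/def2-SVP, in e at the reactant end of the path, then at the transition state, then at the product end: H5 0.10, 0.02, 0.09; C5 -0.02, 0.17, 0.05; C9 -0.14, -0.17, -0.20; C8 0.27, 0.12, 0.15. C5 is the methylene carbon next to the methoxy oxygen, and of the three places it is at the transition state that C5 is most positive: by 0.19 e against the reactant end of the path, by 0.12 e against the product end. C8 is the carbon of the aldehyde group, joined to the stereocentre and doubly bonded to oxygen; on the way to the transition state C8 has become more negative by 0.15 e: the largest such shift among the named atoms.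

Once more in the order reactant end of the path, transition state, product end, the bonds that change have these Wiberg orders (IAO basis, at B3LYP-D3(BJ)/def2-SVP): C8-H5 0.00, 0.63, 0.91; C5-H5 0.94, 0.21, 0.00; C9-C8 0.97, 0.73, 0.02; C5-C9 0.99, 1.10, 1.80. The four reacting atoms H5, C5, C9 and C8 form a ring of four atoms at the transition state, and among the bonds that form or break the one furthest along at the transition state is C5-H5, which breaks, at 78% of its change in bond order; the one least far along is C9-C8, which breaks, at 26%. A synchronicity of 1 would mean that the bonds that form or break (C8-H5, C5-H5 and C9-C8) have all gone through the same share of their change in bond order at the transition state; it is 0.72, and the bonds that only change their order are not counted in it. Added up over the changing bonds that end at one atom, the Wiberg orders at the reactant end of the path, at the transition state and at the product end come to: C5 (C5-H5 and C5-C9): 1.93, 1.31, 1.80, lowest at the transition state; C8 (C8-H5 and C9-C8): 0.97, 1.36, 0.93, highest at the transition state. Of every 100 labelled carbon and hydrogen atoms, in the steps computed for this set as this one was, that have two or more changing bonds and are more positive at the transition state than at either end of the path, the sum of these bonds' orders is lowest at the transition state, by 0.10 or more against both ends, in 84, neither lowest nor highest by that much in 15, and highest in 1; C5 is one of the 84 with the lowest sum at the transition state. For the passage of H5 from the methylene carbon to the aldehyde carbon the calculation gives a 70.5 kcal/mol barrier in electronic energy above the minimum at the reactant end of the path at ωB97M-V/def2-TZVP//B3LYP-D3(BJ)/def2-SVP in the gas phase.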